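The reaction as drawn is `Cc1ccc(S(=O)(=O)N2CCCCCC2)[c:1]c1N(C[CH:8]=[CH2:5])C(=O)Cc1n[nH]c(=O)c2ccccc12>>Cc1ccc(S(=O)(=O)N2CCCCCC2)[c:1]2c1N(C(=O)Cc1n[nH]c(=O)c3ccccc13)C[CH:8][CH2:5]2`. In the reactant, C1 is a ring carbon that carries the unpaired electron. One of its ring neighbours bears the sulfonyl group and the other bears the amide nitrogen. That nitrogen also carries the allyl group, with C8 as its inner alkene carbon and C5 as its terminal methylene carbon. C5-C1 forms and C5-C8 turns into a single bond. In the product the unpaired electron stands on C8.

As drawn, the step is an attack of an aryl radical on an allyl group that closes a six-membered ring.

The forecaster reasoned that an aryl radical is very reactive because its unpaired electron occupies an in-plane orbital with substantial s character. It reasoned that making the strong new carbon-carbon bond at the cost of a pi bond should be strongly exothermic, so the transition state should be early with an intrinsically small barrier. The forecaster expected the tether to add some cost, since it must bend for C5 to reach the radical orbital. It thought that stabilising folded contacts in the reactant might be lost. The forecaster expected the forming bond to be well beyond a normal single bond at the saddle point. It thought the ring constraint would pull that bond in slightly.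

The calculation finds a C5-C1 length of 2.41 Å in the transition state and C5-C8 measuring 1.34 Å at the saddle point. The forecast of 2.30 Å for C5-C1 was 0.11 Å too short. The other two structures give C5-C8 of length 1.32 Å at the path's reactant end, C5-C8 measuring 1.49 Å at the path's end and C5-C1 measuring 1.51 Å in the path's last minimum.

Energies are gas-phase electronic energy, counted from the minimum on the reactant side. The origin of both energies and geometries is the neural network potential OrbMol v2.

For the climb to the saddle point, the computation returns a barrier of 1.6 kcal/mol. On its height: the blind forecast of 7.5 kcal/mol for the barrier turned out 5.9 kcal/mol too high. The step closes with a reaction energy that comes to -39.2 kcal/mol from one end of the path to the other. The barrier comes from one initial conformer. The potential was trained to match ωB97M-V/def2-TZVPD.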